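`CO[C:2](=[CH2:3])[O:8][CH2:5][C:7](C(F)(F)C(F)(F)F)=[CH2:4]`

Six atoms carry every change in this step: C3, C2, O8, C5, C7 and C4. In the reactant `CO[C:2](=[CH2:3])[O:8][CH2:5][C:7](C(F)(F)C(F)(F)F)=[CH2:4]` they stand as an open chain. C3 is a methylene end doubly bonded to C2, which bears a methoxy group. O8 links C2 to the methylene C5, and C5 is attached to C7, which holds the pentafluoroethyl group and the second methylene end, C4.

Which bonds have to change to reach `CO[C:2]([CH2:3][CH2:4][C:7](C(F)(F)C(F)(F)F)=[CH2:5])=[O:8]`? C3-C4 forms and O8-C5 breaks. C2-O8 rises to a double bond and so gives the carbonyl of a methyl ester, while C3-C2 drops to a single bond. C5-C7 rises to a double bond and C7-C4 drops to a single bond.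

What shape does the saddle point take? There the reacting atoms form a ring of six atoms, in a chair. This saddle point and the minima on both sides of it were optimised at B3LYP-D3(BJ)/def2-SVP, and every other level named below is a single point on those structures.

How high is the climb at the level that gave the structures? A convention comes before any energy: unless something else is named, an energy here is an electronic energy at B3LYP-D3(BJ)/def2-SVP in the gas phase, and a barrier is counted from the reactant at its lowest located minimum. The optimised structures yield a 19.8 kcal/mol barrier in electronic energy above the reactant at its lowest located minimum at B3LYP-D3(BJ)/def2-SVP in the gas phase. For the whole step the calculation finds a reaction energy of -35.4 kcal/mol in electronic energy between the separate, relaxed molecules of the two sides at B3LYP-D3(BJ)/def2-SVP in the gas phase.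

What does the dispersion term do to this number? With the term left out, the result is a 20.5 kcal/mol barrier in electronic energy above the reactant at its lowest located minimum at B3LYP/def2-SVP//B3LYP-D3(BJ)/def2-SVP in the gas phase. At B3LYP-D3(BJ)/def2-SVP, in electronic energy, the D3(BJ) dispersion term moves the barrier, counted from the reactant at its lowest located minimum, by 0.7 kcal/mol, which counts as about the same.

What comes out with the other basis set under the same plain functional? The single points give an 18.5 kcal/mol barrier in electronic energy above the reactant at its lowest located minimum at B3LYP/6-31G(d)//B3LYP-D3(BJ)/def2-SVP in the gas phase. Set against B3LYP-D3(BJ)/def2-SVP, B3LYP/6-31G(d)//B3LYP-D3(BJ)/def2-SVP lowers the barrier, counted from the reactant at its lowest located minimum, by 1.3 kcal/mol, both in electronic energy in the gas phase.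

And with that basis set kept and the functional exchanged? The answer is a 23.2 kcal/mol barrier in electronic energy above the reactant at its lowest located minimum at M06-2X/6-31G(d)//B3LYP-D3(BJ)/def2-SVP in the gas phase. Set against B3LYP-D3(BJ)/def2-SVP, M06-2X/6-31G(d)//B3LYP-D3(BJ)/def2-SVP raises the barrier, counted from the reactant at its lowest located minimum, by 3.5 kcal/mol, both in electronic energy in the gas phase.

One level remains, and what does it say? Here the step has a 22.8 kcal/mol barrier in electronic energy above the reactant at its lowest located minimum at ωB97M-V/def2-TZVP//B3LYP-D3(BJ)/def2-SVP in the gas phase. Set against B3LYP-D3(BJ)/def2-SVP, ωB97M-V/def2-TZVP//B3LYP-D3(BJ)/def2-SVP raises the barrier, counted from the reactant at its lowest located minimum, by 3.1 kcal/mol, both in electronic energy in the gas phase.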